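Which bonds have to be made and broken in this step: `c1cncc([S@@:5]([S:2][CH3:9])=[O:4])c1>>[CH2:9]=[S:2].c1cncc([S:5][OH:4])c1`?

The step drawn here, read from left to right, is a syn elimination of a thiosulfinate over five centres, giving a thiocarbonyl compound and a sulfenic acid.

Let us take the named atoms one by one. H9-O4 has to form, and H9-C9 and S2-S5 have to break. C9-S2 rises to a double bond.

Now look at what carries these atoms. The reactant has a pyridine ring, and S5 stands on the ring carbon with one ring carbon between it and the ring nitrogen. S5 has two further partners, O4 by a double bond and S2 by a single bond, and it is drawn as a stereocentre. S2 bears C9, a methyl carbon, and H9 is one of its three hydrogens.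

H9 passes from C9 to O4. S2 leaves S5 and takes C9 with it, and the small product is a methylene end doubly bonded to S2. In the other product, S5 is singly bonded to the ring carbon and to O4, O4 carries the former H9, and S5 has no stereo mark.

Barriers are told in electronic energy, at B3LYP-D3(BJ)/def2-SVP; every barrier is taken from the reactant at its lowest located minimum; no structure was relaxed in a solvent model: each such model acts on the gas-phase geometries as they are.

This step's barrier stands at 19.0 kcal/mol in a conductor-like polarizable continuum model of acetonitrile and at 18.5 kcal/mol in the SMD (solvation model based on density) continuum model of acetonitrile: the change of model shifts the barrier by -0.5 kcal/mol.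

Across the 89 steps counted in this class, the barrier shifts by a median of -0.5 kcal/mol, in eight of ten steps by -0.7 kcal/mol to -0.3 kcal/mol; this step is one of the counted; it lies within that span.

For a further step that belongs to this class, its barrier in the conductor-like model of acetonitrile less 0.5 kcal/mol stands for the one in the SMD model of acetonitrile; the margin that goes with the estimate is 0.2 kcal/mol, the span's greatest distance from the median; no error of a continuum model is in that margin, only the spread of the shift.

Put to this step, the rule gives 19.0 kcal/mol less 0.5 kcal/mol, or 18.5 kcal/mol: to the tenth the barrier computed in the SMD model of acetonitrile; without the 0.5 kcal/mol of the rule the gap is 0.5 kcal/mol. Oxidised sulfur needs a larger basis than def2-SVP. On the same geometries the more reliable ωB97M-V/def2-TZVP puts this step's gas-phase barrier 11.8 kcal/mol higher than B3LYP-D3(BJ)/def2-SVP does.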